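`CC(=O)[N:9]=[S@:1](CC#N)[CH2:5][C:7](C)=[CH2:6]`

Start with the bonds to be made and broken, C6-N9 and C5-S1, and keep the reaction in front of you: `CC(=O)[N:9]=[S@:1](CC#N)[CH2:5][C:7](C)=[CH2:6]>>CC(=O)[N:9]([CH2:6][C:7](C)=[CH2:5])[S:1]CC#N`. The step drawn here, read from left to right, is a [2,3] rearrangement of an allyl sulfilimine to an N-allyl sulfenamide. What do you have on the left? You have the sulfilimine, in which S1 is joined to N9 by a bond drawn double and holds the allyl chain through the methylene carbon C5. What do you have on the right? You have the sulfenamide, in which the link between N9 and S1 is drawn single and the allyl chain hangs on nitrogen. Which bond is new on the product side? C6-N9 forms, and it joins nitrogen to the carbon that was the open methylene end of the chain. Which bond is gone? C5-S1 breaks, and C5 becomes the open methylene end. Inside the chain, C7-C5 rises to a double bond and C6-C7 drops to a single bond. What else sits at the reacting atoms? N9 bears an acetyl group, S1 bears a cyanomethyl group, and the central chain carbon C7 bears a methyl group. On the left, S1 is drawn as a stereocentre; the right side carries no stereo mark. Everything here is at B3LYP-D3(BJ)/def2-SVP in the gas phase, the geometries and harmonic frequencies too; throughout this class one molecule becomes another; each reaction energy is the difference between the reactant and the product, each at its lowest located minimum: what the product side has, less what the reactant side has. This step's reaction energy is -27.6 kcal/mol in electronic energy and -26.3 kcal/mol with zero-point energy: a correction of +1.3 kcal/mol. With the count of molecules unchanged no vibration is won from free motion or lost to it; each vibration holds zero-point energy even at absolute zero, and the correction comes from how stiff the vibrations are on either side. Whatever the class, over 17,607 computed steps in which one molecule becomes another, the largest with 26 non-hydrogen atoms, the median correction is 0.0 kcal/mol, four in five from -0.9 kcal/mol to +1.9 kcal/mol; where no class is known, the rule by the count of molecules adds nothing to the electronic reaction energy; keep a margin of 1.9 kcal/mol. Narrowed to this class (70 counted steps) the median correction is +1.1 kcal/mol and four in five fall between +0.6 kcal/mol and +1.3 kcal/mol; this step lies at the upper end of that range. The reaction energy with zero-point energy of a further step of this class is estimated as its electronic reaction energy plus 1.1 kcal/mol, the margin being 0.5 kcal/mol, that range's farthest reach from its median, which covers at least four in five of the counted steps; it is the correction's spread that the margin measures: how accurate the reaction energy is at this level is another matter. Here the rule by the count of molecules leaves -27.6 kcal/mol as it stands, and the calculation gives -26.3 kcal/mol: a gap of 1.3 kcal/mol, inside that rule's margin of 1.9 kcal/mol. Worked with the class's median, -27.6 kcal/mol plus 1.1 kcal/mol comes to -26.5 kcal/mol, which lies 0.2 kcal/mol from the computed -26.3 kcal/mol, inside the class's margin of 0.5 kcal/mol; on this step the class's rule is the closer of the two. A basis as small as def2-SVP describes oxidised sulfur poorly. With the geometries unchanged, a better level, ωB97M-V/def2-TZVP, gives this step an electronic reaction energy of -22.1 kcal/mol.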